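`COc1cccc([C@@H:1]([CH3:4])[O:6][CH:7]=[O:9])c1`

C1 is a benzylic carbon: it bears an aryl ring with a methoxy group at the meta position, the methyl carbon C4 and the oxygen O6. O6 is joined to the formyl carbon C7, and C7 carries a double bond to O9. H4 is one of the hydrogens on C4. The step as drawn is `COc1cccc([C@@H:1]([CH3:4])[O:6][CH:7]=[O:9])c1>>COc1cccc([CH:1]=[CH2:4])c1.[O:6]=[CH:7][OH:9]`. The step drawn here, read from left to right, is an ester pyrolysis (syn elimination of an acid from a carboxylic or carbonic ester).

Read across the arrow, two bonds break and one forms: H4-C4 and C1-O6 break, and H4-O9 forms. C4-C1 rises to a double bond, O6-C7 rises to a double bond, and C7-O9 drops to a single bond. The atoms C4, C1, O6, C7, O9 and H4 form a ring of six atoms at the transition state.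

From these structures one would expect a cyclic elimination with no intermediate, running through one transition state. The forecaster reasoned that the benzylic position should stabilise a partial positive charge building on C1. It expected C1-O6 to loosen ahead of H4-C4, with the transition state central. The forecaster thought the formate oxygen O9 a weaker base than that of an acetate, and it expected this to raise the cost of the hydrogen transfer. The forecaster judged that benzylic assistance would outweigh that cost. It reasoned that benzylic substitution should bring the barrier beneath those of simple alkyl formates and acetates.

For the discussion of the path, energies are given in electronic energy at B3LYP-D3(BJ)/def2-SVP in the gas phase, unless something else is named, and a barrier is counted from the minimum at the reactant end of the path. Throughout, charges are IAO charges and bond orders are Wiberg bond orders in the IAO basis.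

Following the path from the reactant end, the atoms to look at are O6 and H4. At 25% of the stretch of the path in which the bonds change the electronic energy at B3LYP-D3(BJ)/def2-SVP in the gas phase is 26.0 kcal/mol above the minimum at the reactant end of the path, with H4-O9 at 1.87 Å (bond order 0.05), H4-C4 at 1.10 Å (0.88), C1-O6 at 1.85 Å (0.65).

Where does the transition state lie? The transition state comes at 66% of the stretch of the path in which the bonds change. The blind forecast that the transition state would be central holds: the three forming and breaking bonds have made 50% of their change in bond order at the transition state, on average: by that measure (under 40% early, over 60% late) it is central; where it lies on the way, in per cent of the stretch, is another measure.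

How high does the path reach? The calculation gives a 46.2 kcal/mol barrier in electronic energy above the minimum at the reactant end of the path at ωB97M-V/def2-TZVP//B3LYP-D3(BJ)/def2-SVP in the gas phase. Beside it stands a 40.1 kcal/mol barrier in electronic energy above the minimum at the reactant end of the path at B3LYP-D3(BJ)/def2-SVP in the gas phase. The blind forecast of 39.0 kcal/mol for the barrier in electronic energy above the minimum at the reactant end of the path at B3LYP-D3(BJ)/def2-SVP in the gas phase came out 1.1 kcal/mol too low, which counts as a hit.

Do C1-O6, H4-C4 and H4-O9 change together or one after the other? C1-O6 reaches half of its change at 51% of the stretch of the path in which the bonds change; H4-C4 reaches half of its change at 69% of that stretch; H4-O9 reaches half of its change at 71% of that stretch. As for the sequence of C1-O6 and H4-C4, the blind forecast that C1-O6 would change before H4-C4 along the path has the numbers leaning in its favour: they put C1-O6 ahead, though not by enough on every measure for a firm call. Concerning the course of the path, the forecast that the path would run in one stage holds: the path has a single stage.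

Then H4 and O9 are the atoms to look at once more, with C1 and O6 beside them. At 74% of the stretch of the path in which the bonds change the electronic energy at B3LYP-D3(BJ)/def2-SVP in the gas phase is 36.7 kcal/mol above the minimum at the reactant end of the path, with H4-O9 at 1.24 Å (bond order 0.48), H4-C4 at 1.42 Å (0.34), C1-O6 at 2.25 Å (0.12). The point at 74% of that stretch is not the path's end: its energy stands 29.1 kcal/mol above the minimum at the product end of the path. The step as a whole carries a 7.6 kcal/mol reaction energy in electronic energy between the minima at the two ends of the path at B3LYP-D3(BJ)/def2-SVP in the gas phase.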